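Notes on a pair that differs in one group, starting from the drawing. In `CO[C:5]([O:8][C@@H:2](c1ccncc1)[CH:7]=[CH2:1])=[CH2:4]`, C2 carries O8, the vinyl carbon C7 and a 4-pyridyl group. O8 leads on to C5, which also holds a methoxy group and the methylene end C4. The partner, `CO[C:5]([O:8][C@@H:2](C(C)(C)C)[CH:7]=[CH2:1])=[CH2:4]`, has a tert-butyl group on C2 and is identical everywhere else.

The reaction as drawn for the 4-pyridyl member is `CO[C:5]([O:8][C@@H:2](c1ccncc1)[CH:7]=[CH2:1])=[CH2:4]>>CO[C:5](=[O:8])[CH2:4][CH2:1]/[CH:7]=[CH:2]/c1ccncc1`. Reading across the arrow: C4-C1 forms and O8-C2 breaks. C5-O8 rises to a double bond, and so does C2-C7. C4-C5 and C7-C1 each drop to a single bond. C5 ends up as an ester carbon, and the new alkene has the varied group on C2. So the change sits directly on an atom that loses a bond, and that same atom ends up in the new alkene. In both members the reacting atoms form a ring of six atoms at the transition state, a boat.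

Now the forecast from the structures alone. The forecaster reasoned that C2 would take on partial cationic character as the carbon-oxygen bond lengthened. The planar 4-pyridyl ring was expected to spread that charge over itself, though its nitrogen should blunt the help somewhat. The forecaster thought the ring could also conjugate with the forming alkene. A tert-butyl group should offer only weak stabilization. The forecaster concluded that the 4-pyridyl member would have the lower barrier, and it guessed a size for the gap.

For the record, what follows is electronic energy at ωB97M-V/def2-TZVP on geometries from B3LYP-D3(BJ)/def2-SVP in the gas phase, with each barrier counted from the reactant at its lowest located minimum, wherever nothing else is named. On the order of the pair, the blind forecast that the 4-pyridyl member would have the lower barrier holds: the barrier in electronic energy above the reactant at its lowest located minimum at ωB97M-V/def2-TZVP//B3LYP-D3(BJ)/def2-SVP in the gas phase for the tert-butyl member, 27.7 kcal/mol, is higher than that for the 4-pyridyl member, 25.2 kcal/mol. The blind forecast of 2.0 kcal/mol for the gap by which the 4-pyridyl member would lie below the other, both barriers taken in electronic energy above the reactant at its lowest located minimum at ωB97M-V/def2-TZVP//B3LYP-D3(BJ)/def2-SVP in the gas phase, came out 0.5 kcal/mol too small, which counts as a hit. The plain difference between the two: the barrier in electronic energy above the reactant at its lowest located minimum at ωB97M-V/def2-TZVP//B3LYP-D3(BJ)/def2-SVP in the gas phase of the tert-butyl member lies 2.5 kcal/mol above that of the 4-pyridyl member.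

Next question: what does each transition state look like, bond by bond? Bond orders are Wiberg bond orders in the IAO basis, at B3LYP-D3(BJ)/def2-SVP. Begin at the varied carbon, where the share of its change in bond order that O8-C2 has made at the transition state of the 4-pyridyl member, 48%, and that at the transition state of the tert-butyl member, 52%, are about the same. At the other end of the ring, the share of its change in bond order that C4-C1 has made at the transition state of the 4-pyridyl member, 16%, is smaller than that at the transition state of the tert-butyl member, 22%.

Each member also has its own ordering of these two bonds. O8-C2 is further along than C4-C1 at the transition state of the 4-pyridyl member, and at the transition state of the tert-butyl member, C4-C1 is less advanced than O8-C2. Taking both bonds at once, on average the two forming and breaking bonds stand at 32% of their change in bond order at the transition state of the 4-pyridyl member, and on average the two forming and breaking bonds stand at 37% of their change in bond order at the transition state of the tert-butyl member. On position along the path, the transition state is early in both members. As for how evenly the two bonds move, the synchronicity at the transition state of the 4-pyridyl member, 0.49, is smaller than that at the transition state of the tert-butyl member, 0.59.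

Then the product end of the path, where the reaction energy in electronic energy between the reactant and the product, each at its lowest located minimum at ωB97M-V/def2-TZVP//B3LYP-D3(BJ)/def2-SVP in the gas phase for the tert-butyl member, -35.4 kcal/mol, is higher than that for the 4-pyridyl member, -38.5 kcal/mol. Worth keeping beside the barriers above, for the geometry's own level, the barrier in electronic energy above the reactant at its lowest located minimum at B3LYP-D3(BJ)/def2-SVP in the gas phase for the tert-butyl member, 22.0 kcal/mol, is higher than that for the 4-pyridyl member, 19.1 kcal/mol.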